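The forecaster thought at once of an insertion in which ethylene would wedge itself into a single bond. I keep that thought and lay out the structures for myself.

The reactants are `C#[C:9][C:2](=O)C(O)O` and `[CH2:4]=[CH2:6]`. The product is `C#[C:9][CH2:4][CH2:6][C:2](=O)C(O)O`. In the reactant C2 is the carbonyl carbon and C9 is the alkyne carbon bonded to it. In the product two methylene groups stand between them. I read off the changes. C2-C9 breaks. C6-C2 forms. C4-C9 forms. C6-C4 drops to a single bond. The four reacting atoms make a ring of four at the saddle point. Good. That is the frame.

Now the forecaster's reasoning. The forecaster argued that cleaving a carbon-carbon single bond while the new bonds are only partly made should be costly. It reasoned that the four-centre arrangement would force the ethylene carbons toward two atoms that are still bonded to each other. The forecaster thought that the carbonyl group and the alkyne could spread out the radical-like character growing on the two separating carbons, and that this would take something off the cost, but it was mistaken about the alkyne: an alkynyl radical is localised in a σ orbital orthogonal to the π bonds. It reasoned that the carbon with the two hydroxyl groups would stay a spectator. The barrier was therefore expected to be one that no thermal reaction would tolerate.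

On geometry, the forecaster reasoned that the new bonds could form only once the old one is largely gone. The breaking bond should therefore be strongly stretched at the transition state. The forming bond to the alkyne carbon was expected to be long as well. The forecaster pictured a central transition state, with bond orders that should be roughly evenly exchanged.

I turn to the calculation, geometry first. For the ring of four it gives 1.71 Å for C6-C2 and 1.99 Å for C4-C9 and 1.59 Å for C2-C9 at the transition state. I set the two forming bonds side by side: C6-C2 at the transition state, 1.71 Å, is shorter than C4-C9, 1.99 Å.

Next I ask how far each bond has changed. One convention is needed: by bond order is meant the Wiberg bond order in the IAO basis, by charge the IAO charge, at B3LYP-D3(BJ)/def2-SVP on the data set's geometries. On the bond to the carbonyl carbon: C6-C2 has made 70% of its change in bond order at the transition state. On the bond to the alkyne carbon: C4-C9 has made 36% of its change in bond order. On the breaking bond: C2-C9 has made 26% of its change in bond order. So the guess that the new bonds could form only once the old one is largely gone does not hold. The calculation also gives C6-C4 with a bond order of 1.19. For the ring as a whole, on average the three forming and breaking bonds stand at 44% of their change in bond order. Bond by bond, the exchange is less even than the forecaster pictured.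

Where does the charge sit? The calculation gives a charge of 0.29 e on C2 and a charge of -0.31 e on C6.

Now I need energies. Throughout, the level is B3LYP-D3/TZVP in the gas phase and the energies are given in electronic energy, unless something else is named; a barrier is counted from the separate reactants, each as the data set optimised it on its own. The RGD1 data set reports no path followed from this saddle point at a DFT level; it assigned the saddle point to this reaction with a trained classifier; the energies, at B3LYP-D3/TZVP, are the set's own, and the bond orders and charges are ours, at B3LYP-D3(BJ)/def2-SVP on the set's geometries. How high is the climb? The calculation gives a barrier in electronic energy at B3LYP-D3/TZVP in the gas phase (above the separate reactants, each as the data set optimised it on its own) that comes to 52.1 kcal/mol. For the balance of the two sides it gives a reaction energy of -28.8 kcal/mol in electronic energy at B3LYP-D3/TZVP in the gas phase (between the molecules of the two sides, each as the data set optimised it on its own). The way back has a reverse barrier in electronic energy at B3LYP-D3/TZVP in the gas phase (above the product as the data set optimised it on its own) that comes to 80.9 kcal/mol.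

I go through the verdicts one by one. On the barrier: the blind forecast of 66.0 kcal/mol for the barrier in electronic energy at B3LYP-D3/TZVP in the gas phase (above the separate reactants, each as the data set optimised it on its own) came out 13.9 kcal/mol too high. On the forming bond at the alkyne carbon: the blind forecast of 2.20 Å for C4-C9 at the transition state came out 0.21 Å too long. On the breaking bond: the forecast of 2.15 Å for C2-C9 came out 0.56 Å too long. On the position of the saddle point: the blind forecast that the transition state would be central holds: the saddle point is central.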